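`c1cc[n:5]cc1.C[C@:9]1(C(F)(F)F)[O:6][O:3]1`

Start with what is drawn. C9 carries a methyl group and a trifluoromethyl group, and it sits in a three-membered ring with O6 and O3. Those two oxygens are also joined to each other. Across from them you have N5, the ring nitrogen of pyridine. Here is the reaction as drawn: `c1cc[n:5]cc1.C[C@:9]1(C(F)(F)F)[O:6][O:3]1>>c1cc[n+:5]([O-:6])cc1.C[C:9](C(F)(F)F)=[O:3]`. As drawn, from left to right, this step is an oxidation of a pyridine at nitrogen to its N-oxide by a dioxirane.

What must change? N5-O6 forms, O6-O3 breaks and O6-C9 breaks, while O3-C9 rises to a double bond. So O6 leaves the ring for the nitrogen, and C9 and O3 remain as the ketone.

What would you predict from these structures alone? The forecaster reasoned that the nitrogen lone pair should attack O6 and push O3 out as the leaving group. It thought that the trifluoromethyl group should make the peroxide oxygens more electrophilic. The forecaster expected this pull and the large driving force to ease the climb from the complex. The forecaster reasoned that the weak O6-O3 bond should stretch before N5-O6 had formed to any real extent, because the lone pair would donate into its antibonding orbital. It expected an early transition state for so strongly exothermic a step. It also expected O6-C9 to stay intact at the transition state and to break only afterwards, so the path should run in two stages through one transition state.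

Now for the calculation, with two conventions for you to keep in mind. Unless the sentence names something else, read every energy as electronic energy at B3LYP-D3(BJ)/def2-SVP in the gas phase and every barrier as measured from the complex of the two partners. The bond orders are of Wiberg's kind, in the IAO basis and the charges are IAO charges.

Keep your eye on N5-O6, O6-O3 and O6-C9: the point at 43% of the stretch of the path in which the bonds change has an electronic energy at B3LYP-D3(BJ)/def2-SVP in the gas phase of 9.3 kcal/mol above the complex of the two partners, with 1.81 Å for N5-O6 (bond order 0.49), 1.92 Å for O6-O3 (0.46), 1.44 Å for O6-C9 (0.84). Where does the transition state lie? 43% of the stretch of the path in which the bonds change lies before the transition state. The blind forecast that the transition state would be early holds: at the transition state the three forming and breaking bonds stand, on average, at 35% of their change in bond order; under 40% counts as early and over 60% as late, so it is early; the per cent of the stretch measures something else, the place on the way.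

How high is the climb? The calculation gives a barrier of 18.2 kcal/mol at ωB97M-V/def2-TZVP//B3LYP-D3(BJ)/def2-SVP in the gas phase, in electronic energy, above the complex of the two partners. Beside it stands a barrier of 9.3 kcal/mol at B3LYP-D3(BJ)/def2-SVP in the gas phase, in electronic energy, above the complex of the two partners. The blind forecast of 11.0 kcal/mol for the barrier in electronic energy above the complex of the two partners at B3LYP-D3(BJ)/def2-SVP in the gas phase was 1.7 kcal/mol too high, which counts as a hit.

Do the bonds change together or one after the other? Along the path O6-O3 changes before O6-C9. The blind forecast that O6-O3 would change before N5-O6 along the path has the numbers leaning for it: the bond orders at the transition state put O6-O3 ahead, though not by enough on every measure for a firm call.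

And how many stages does the path have? The forecast that the path would run in two stages does not hold: the path has a single stage.

Now look at N5-O6, O6-O3 and O6-C9 once more: the point at 96% of the stretch of the path in which the bonds change has an electronic energy at B3LYP-D3(BJ)/def2-SVP in the gas phase of 26.1 kcal/mol below the complex of the two partners, with 1.28 Å for N5-O6 (bond order 1.20), 2.45 Å for O6-O3 (0.06), 2.00 Å for O6-C9 (0.17). The path goes on beyond the point at 96% of that stretch: the energy there is still 13.2 kcal/mol above the minimum at the product end of the path. The calculation assigns the step a -39.3 kcal/mol reaction energy at B3LYP-D3(BJ)/def2-SVP in the gas phase, in electronic energy, between the minima at the two ends of the path.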